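Student: What does the transition state look like when these two molecules join, and how high is the barrier?

On seeing the structures, the forecaster thought of a dipole adding across an alkene. Let me name the players and then follow that reasoning. In the calculation's naming, partner A is `[CH2-:2][N+:1]#[C:7]C`, which bears N1, C2 and C7, and partner B is `CN(C)/[CH:5]=[CH:6]/C=O`, which bears C5 and C6. As drawn, C2 is a methylene carbon with a formal negative charge, N1 carries a formal positive charge, and C7 bears a methyl group. In the other molecule C5 bears the dimethylamino group and C6 bears the formyl group. The bonds C2-C5 and C7-C6 form, so a ring closes, and the product `CC1=NC[C@@H](N(C)C)[C@@H]1C=O` is drawn with a five-membered ring.

The forecaster reasoned that C2 would be the nucleophilic end of the dipole and that C7 would be its electrophilic end. It thought the amino group should push electron density toward C6, and that C5 should be left as the electrophilic end of the alkene. To the forecaster, the ylide should act as the nucleophile, so the contact from C2 into the alkene was expected to be the more developed one at the saddle point. It therefore expected C2-C5 to be clearly shorter than C7-C6 there, with C7-C6 expected to remain long. On the energy, the forecaster argued that the amino group should make the attack harder, while the formyl group should restore part of the alkene's readiness to accept. It concluded that the barrier should come out above what such dipoles would need with a plain enal. With long forming bonds and a conjugated chain that should be still intact, the forecaster pictured an early transition state.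

Now to what the calculation finds, beginning with geometry. At the saddle point the formyl group is s-trans to the reacting double bond beside it, and the optimised structure has C7-C6 measuring 2.38 Å at the transition state. For that bond, the forecast of 2.55 Å for C7-C6 is 0.17 Å longer than the calculated value. The other new bond appears as C2-C5 measuring 2.37 Å. The forecast of 2.15 Å for C2-C5 is 0.22 Å shorter than the calculated value. The calculated lengths are nearly equal, so the guess that C2-C5 would be clearly shorter than C7-C6 does not hold. At the far end of the path the ring shows C7-C6 measuring 1.54 Å at the product end of the path and C2-C5 measuring 1.55 Å.

Lengths are one view of the new bonds; bond orders are another. A word on definitions: charges are IAO charges and bond orders are Wiberg bond orders in the IAO basis, at B3LYP-D3(BJ)/def2-SVP. By that count, C7-C6 stands at 21% of its change in bond order at the transition state, and C2-C5 stands at 32% of its change in bond order. The alkene bond keeps a C6-C5 bond order of 1.40, and the dipole shows a C2-N1 bond order of 1.31. On average the two forming bonds stand at 27% of their change in bond order. On the position of the saddle point along the path, the blind forecast that the transition state would be early holds: the transition state is early.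

That leaves the second part of your question, the energy. The convention comes before the number: energies are given in electronic energy with zero-point energy at ωB97M-V/def2-TZVP//B3LYP-D3(BJ)/def2-SVP in the gas phase, unless something else is named, and a barrier is counted from the separated molecules. The two molecules must pass over a barrier of 10.0 kcal/mol in electronic energy with zero-point energy above the separated molecules at ωB97M-V/def2-TZVP//B3LYP-D3(BJ)/def2-SVP in the gas phase. Set against this number, the blind forecast of 13.0 kcal/mol for the barrier in electronic energy with zero-point energy above the separated molecules at ωB97M-V/def2-TZVP//B3LYP-D3(BJ)/def2-SVP in the gas phase lies 3.0 kcal/mol over the calculated value.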